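At the reactant end of the path every bond still stands as drawn, and the drawing is all there is to go on: `CCO[C:9](=[CH2:1])[CH2:6][O:8][C:3](C)=[S:7]>>CCO[C:9]([CH2:1][S:7][C:3](C)=[O:8])=[CH2:6]`. Read it atom by atom, beginning on the left side. C9 carries the ethoxy group, is doubly bonded to the methylene carbon C1 and singly bonded to the methylene carbon C6. C6 holds O8. O8 is joined to C3, and C3 carries a methyl group and a double bond to S7. Now the right side. S7 is bonded to C1, C3 is doubly bonded to O8, and the double bond from C9 now runs to C6. Count the atoms from S7 through C3, O8, C6 and C9 to C1: six, and S7-C1 is the bond that joins the two ends of that chain.

Trust only what the drawing demands: S7-C1 forms and O8-C6 breaks. In the drawing C3-O8 rises to a double bond, S7-C3 drops to a single bond, C6-C9 rises to a double bond and C9-C1 drops to a single bond. The step drawn here, read from left to right, is a [3,3] rearrangement of an O-allylic thiono compound to the S-allylic thiolo compound, drawn as one step. A drawing shows the two ends and leaves the path open. Every claim from here on needs a number behind it. The setting, unless another is named: electronic energy, B3LYP-D3(BJ)/def2-SVP, the gas phase, with a barrier measured from the minimum at the reactant end of the path. Bond orders are Wiberg bond orders in the IAO basis and charges are IAO charges.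

Test S7-C1 and O8-C6 by their lengths and orders: 4% of the way along the stretch of the path in which the bonds change, the electronic energy at B3LYP-D3(BJ)/def2-SVP in the gas phase lies 17.1 kcal/mol above the minimum at the reactant end of the path; S7-C1 measures 2.79 Å (bond order 0.05), O8-C6 measures 1.51 Å (0.85). Where does the transition state lie? The transition state is reached at 37% of the stretch of the path in which the bonds change. What do S7-C1 and O8-C6 measure at that saddle point? 37% of the way along the stretch of the path in which the bonds change, the electronic energy at B3LYP-D3(BJ)/def2-SVP in the gas phase lies 29.9 kcal/mol above the minimum at the reactant end of the path; S7-C1 measures 2.57 Å (bond order 0.30), O8-C6 measures 1.93 Å (0.41). How high is that saddle point? The calculation gives a 29.9 kcal/mol barrier at B3LYP-D3(BJ)/def2-SVP in the gas phase, in electronic energy, above the minimum at the reactant end of the path. Beside it stands a 36.3 kcal/mol barrier at ωB97M-V/def2-TZVP//B3LYP-D3(BJ)/def2-SVP in the gas phase, in electronic energy, above the minimum at the reactant end of the path.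

Do S7-C1 and O8-C6 change together, or one after the other? Along the path O8-C6 changes before S7-C1. Where along the stretch does each reach the middle of its change? O8-C6 reaches half of its change at 33% of the stretch of the path in which the bonds change, and S7-C1 reaches half of its change at 51% of that stretch. As for the profile, the path has a single stage.

Does S7-C1 carry a real bond further along, and what is left of O8-C6? 98% of the way along the stretch of the path in which the bonds change, the electronic energy at B3LYP-D3(BJ)/def2-SVP in the gas phase lies 7.7 kcal/mol above the minimum at the reactant end of the path; S7-C1 measures 1.97 Å (bond order 0.89), O8-C6 measures 2.53 Å (0.02). Note that the point at 98% of that stretch is not the path's end: its energy stands 17.6 kcal/mol above the minimum at the product end of the path. The step comes with a -9.9 kcal/mol reaction energy at B3LYP-D3(BJ)/def2-SVP in the gas phase, in electronic energy, between the minima at the two ends of the path.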